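`COC(=O)C[C:5]#[N+:9][N-:1]/[CH:3]=[N:4]/C`

One bond has to be made, C5-N4, and no bond has to be broken, in the step you have in front of you: `COC(=O)C[C:5]#[N+:9][N-:1]/[CH:3]=[N:4]/C>>COC(=O)C[c:5]1[n:4](C)[cH:3][n:1][n:9]1`. As drawn, from left to right, this step is a ring closure of an N-imidoyl nitrile imine to a 4H-1,2,4-triazole. Before you read the chain, take this along: the bond orders are of Wiberg's kind, in the IAO basis.

Now read the reactant from left to right with me. You start at the methyl ester, go through a methylene group and arrive at C5. C5 is drawn with a triple bond to N9, and N9 carries a formal positive charge, with a formal negative charge on N1 next to it. From N1 a single bond runs to C3, which bears one hydrogen, and C3 is drawn with a double bond to N4, which bears a methyl group. That makes an open chain of five atoms, C5, N9, N1, C3 and N4, and joining its two ends closes a ring. The product carries a five-membered ring with two neighbouring nitrogens, a third nitrogen bearing the methyl group, and the ester side chain on a ring carbon.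

Compare the two drawings bond by bond. C3-N4 drops to a single bond. N1-C3 gains double-bond character. C5-N9 is drawn triple in the reactant and stands inside the ring in the product. Keep those bonds in mind while you watch C5-N4, the one new bond.

Now we walk along the path, and you need the ground rules for it: what follows is electronic energy at B3LYP-D3(BJ)/def2-SVP in the gas phase, with each barrier counted from the minimum at the reactant end of the path, wherever nothing else is named.

Where does the transition state lie? 13% of the stretch of the path in which the bonds change lies before the transition state. Put your eye on C5 and N4: 13% of the way along the stretch of the path in which the bonds change, the electronic energy at B3LYP-D3(BJ)/def2-SVP in the gas phase lies 5.0 kcal/mol above the minimum at the reactant end of the path; C5-N4 measures 2.48 Å (bond order 0.18).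

How high is the barrier? The calculation finds a barrier that comes to 5.0 kcal/mol in electronic energy above the minimum at the reactant end of the path at B3LYP-D3(BJ)/def2-SVP in the gas phase. Next to it stands a barrier that comes to 3.3 kcal/mol in electronic energy above the minimum at the reactant end of the path at ωB97M-V/def2-TZVP//B3LYP-D3(BJ)/def2-SVP in the gas phase.

How far has the forming bond come at the transition state? At the transition state the forming bond stands at 10% of its change in bond order; under 40% counts as early and over 60% as late, so it is early; the per cent of the stretch measures something else, the place on the way. The path runs in one stage.

Stay with C5-N4 as you walk on: 50% of the way along the stretch of the path in which the bonds change, the electronic energy at B3LYP-D3(BJ)/def2-SVP in the gas phase lies 2.4 kcal/mol below the minimum at the reactant end of the path; C5-N4 measures 2.03 Å (bond order 0.57).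

Note that the point at 50% of that stretch is not the path's end: its energy stands 56.1 kcal/mol above the minimum at the product end of the path. The step as a whole comes out with a reaction energy that comes to -58.5 kcal/mol in electronic energy between the minima at the two ends of the path at B3LYP-D3(BJ)/def2-SVP in the gas phase.

At what place on the way does C5-N4 come to the midpoint of its change? C5-N4 reaches half of its change at 55% of the stretch of the path in which the bonds change. B3LYP-D3(BJ)/def2-SVP puts this step's reaction energy too high: on the same geometries ωB97M-V/def2-TZVP gives -66.7 kcal/mol.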